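Read from left to right, the drawing sets a trifluoroacetyl group on one reacting nitrogen and a dimethoxyboryl group on one reacting alkyne carbon: `C[N+:1](=[CH2:2])[N-:4]C(=O)C(F)(F)F.COB(OC)[C:5]#[CH:6]>>COB(OC)[C:5]1=[CH:6][N:4](C(=O)C(F)(F)F)[N:1](C)[CH2:2]1`. As drawn, from left to right, this step is a 1,3-dipolar cycloaddition of an azomethine imine to an alkyne.

The reacting unit of the azomethine imine `C[N+:1](=[CH2:2])[N-:4]C(=O)C(F)(F)F` runs through C2, N1 and N4. C2 is a methylene carbon, doubly bonded to N1. N1 bears a methyl group and a formal positive charge, and a single bond joins it to N4. N4 bears a formal negative charge and is bonded to the carbonyl carbon of the trifluoroacetyl group, whose three fluorine atoms stand on the carbon next to that carbonyl. The alkyne `COB(OC)[C:5]#[CH:6]` is terminal: C5 and C6 share a triple bond, C6 carries one hydrogen, and C5 is bonded to a boron atom that holds two methoxy groups. Two bonds form. C2-C5 joins the methylene carbon to the boron-bearing alkyne carbon, and N4-C6 joins the acylated nitrogen to the alkyne carbon that carries the hydrogen. C2-N1 drops to a single bond. C5-C6, a triple bond in the alkyne, is a double bond in the product `COB(OC)[C:5]1=[CH:6][N:4](C(=O)C(F)(F)F)[N:1](C)[CH2:2]1`. The formal charges on N1 and N4 are absent from that product, a five-membered ring made up of C5, C6, N4, N1 and C2.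

One level serves throughout, B3LYP-D3(BJ)/def2-SVP, and the energies are electronic; as its zero a barrier has the separated molecules; nothing was optimised in a solvent model: the gas-phase geometries are kept, and the energy in such a model is computed on them as they are. This step's barrier is 3.3 kcal/mol in the gas phase and 8.9 kcal/mol in a conductor-like polarizable continuum model of acetonitrile: a change of +5.6 kcal/mol. Looking at all 187 counted steps of this class, a median shift of +3.1 kcal/mol is found, and a span of +1.7 kcal/mol to +5.7 kcal/mol for eight of ten; this step, itself counted, lies within that span. Should a further step of the class come up, add 3.1 kcal/mol to its barrier in the gas phase to estimate the one in the conductor-like model of acetonitrile, in most cases within 2.6 kcal/mol, the farthest that the span runs from its median; that margin is on the change of medium alone; the margin of this class is larger than half of its median shift (2.6 kcal/mol against 3.1 kcal/mol): in eight of ten counted steps the barrier shifts the same way, by +1.7 kcal/mol at one end and +5.7 kcal/mol at the other. For the step at hand, 3.3 kcal/mol plus 3.1 kcal/mol gives 6.4 kcal/mol; computed in the conductor-like model of acetonitrile, the barrier is 8.9 kcal/mol, a distance of 2.5 kcal/mol, inside the margin; with nothing added the gap would be 5.6 kcal/mol.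

How often such an estimate holds was counted on some computed cases of the class; for further cases it may hold less often.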